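`FC(F)C[C:1]#[CH:5].C[B:3](Cl)[Cl:7]`

Two bonds to make, C5-B3 and C1-Cl7, and one to break, B3-Cl7: that is what I read in `FC(F)C[C:1]#[CH:5].C[B:3](Cl)[Cl:7]>>C[B:3](Cl)/[CH:5]=[C:1](/CC(F)F)[Cl:7]`. Boron gives up one chlorine and takes C5, the alkyne carbon that bears a hydrogen. Cl7 lands on C1, the alkyne carbon that bears the chain with the two fluorines. C5-C1 is drawn triple on the left and double on the right. The step drawn here, read from left to right, is a haloboration of an alkyne, boron and the halogen adding to one side over four centres.

I pin down the structures now. The saddle point and the minima on both sides were optimised at B3LYP-D3(BJ)/def2-SVP. Every other level here is a single point on those structures. My questions are plain. How high is the barrier at each level? What is the reaction energy at each level? How far does each barrier lie from the one at the geometry's own level?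

I fix my terms: unless something else is named, an energy here is an electronic energy at B3LYP-D3(BJ)/def2-SVP in the gas phase and a barrier is counted from the separated molecules.

I begin with the geometry's own level. The saddle point stands at a barrier that comes to 14.1 kcal/mol in electronic energy above the separated molecules at B3LYP-D3(BJ)/def2-SVP in the gas phase. For the whole step I write down a -19.4 kcal/mol reaction energy in electronic energy between the separate, relaxed molecules of the two sides at B3LYP-D3(BJ)/def2-SVP in the gas phase.

I keep the basis set and turn to the next level. Now the calculation has a barrier that comes to 20.8 kcal/mol in electronic energy above the separated molecules at B3LYP/def2-SVP//B3LYP-D3(BJ)/def2-SVP in the gas phase. The two sides are separated by a -13.2 kcal/mol reaction energy in electronic energy between the separate, relaxed molecules of the two sides at B3LYP/def2-SVP//B3LYP-D3(BJ)/def2-SVP in the gas phase. Set against B3LYP-D3(BJ)/def2-SVP, B3LYP/def2-SVP//B3LYP-D3(BJ)/def2-SVP raises the barrier, counted from the separated molecules, by 6.7 kcal/mol; both barriers are in electronic energy in the gas phase.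

Another name on the same basis set comes next. The saddle point now carries a barrier that comes to 16.5 kcal/mol in electronic energy above the separated molecules at ωB97X-D/def2-SVP//B3LYP-D3(BJ)/def2-SVP in the gas phase. For the step I note a -18.8 kcal/mol reaction energy in electronic energy between the separate, relaxed molecules of the two sides at ωB97X-D/def2-SVP//B3LYP-D3(BJ)/def2-SVP in the gas phase. Set against B3LYP-D3(BJ)/def2-SVP, ωB97X-D/def2-SVP//B3LYP-D3(BJ)/def2-SVP raises the barrier, counted from the separated molecules, by 2.4 kcal/mol; both barriers are in electronic energy in the gas phase.

Now I change the basis set alone. I get a barrier that comes to 19.6 kcal/mol in electronic energy above the separated molecules at ωB97X-D/def2-TZVP//B3LYP-D3(BJ)/def2-SVP in the gas phase. Beside it goes a -15.8 kcal/mol reaction energy in electronic energy between the separate, relaxed molecules of the two sides at ωB97X-D/def2-TZVP//B3LYP-D3(BJ)/def2-SVP in the gas phase. Set against B3LYP-D3(BJ)/def2-SVP, ωB97X-D/def2-TZVP//B3LYP-D3(BJ)/def2-SVP raises the barrier, counted from the separated molecules, by 5.5 kcal/mol; both barriers are in electronic energy in the gas phase.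

I stay on that basis set and take the next name. Its answer to my first question is a barrier that comes to 20.4 kcal/mol in electronic energy above the separated molecules at M06-2X/def2-TZVP//B3LYP-D3(BJ)/def2-SVP in the gas phase. Its answer to my second is a -14.2 kcal/mol reaction energy in electronic energy between the separate, relaxed molecules of the two sides at M06-2X/def2-TZVP//B3LYP-D3(BJ)/def2-SVP in the gas phase. Set against B3LYP-D3(BJ)/def2-SVP, M06-2X/def2-TZVP//B3LYP-D3(BJ)/def2-SVP raises the barrier, counted from the separated molecules, by 6.3 kcal/mol; both barriers are in electronic energy in the gas phase.

One name remains. The saddle point gets a barrier that comes to 17.9 kcal/mol in electronic energy above the separated molecules at ωB97M-V/def2-TZVP//B3LYP-D3(BJ)/def2-SVP in the gas phase. The step gets a -15.4 kcal/mol reaction energy in electronic energy between the separate, relaxed molecules of the two sides at ωB97M-V/def2-TZVP//B3LYP-D3(BJ)/def2-SVP in the gas phase. Set against B3LYP-D3(BJ)/def2-SVP, ωB97M-V/def2-TZVP//B3LYP-D3(BJ)/def2-SVP raises the barrier, counted from the separated molecules, by 3.8 kcal/mol; both barriers are in electronic energy in the gas phase.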